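`CC(C)/[CH:2]=[CH:3]/[CH2:8][B:5](C)C`

Look at B5-C2 and B5-C8 in `CC(C)/[CH:2]=[CH:3]/[CH2:8][B:5](C)C>>CC(C)[C@H:2]([B:5](C)C)[CH:3]=[CH2:8]`: which of the two has to be made, and which has to be broken? The step drawn here, read from left to right, is a 1,3-borotropic shift of an allylboron compound. You can answer from the labels alone: B5-C2 forms and B5-C8 breaks. The boron atom exchanges one carbon partner for another along the three-carbon chain C8, C3, C2. Are those the only changes? Two further bonds change, both inside that chain: C8-C3 rises to a double bond, and C3-C2 drops to a single bond.

What is the reactant? It is a neutral molecule with no formal charge on any atom. B5 carries three carbon groups: two methyl groups and the methylene carbon C8. C8 bears two hydrogens and links B5 to C3. C3 and C2 share the double bond, drawn trans, and each bears one hydrogen. C3 also bears C8, while C2 also bears an isopropyl group. The boron atom and the isopropyl group therefore stand at opposite ends of the chain. You will find no stereocentre in this molecule.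

What is new in the product? B5, still bearing its two methyl groups, is now bonded to C2. The double bond now lies between C3 and C8, and it forms a terminal vinyl group. C2 now bears four different groups: boron, isopropyl, hydrogen and vinyl. It is a stereocentre, drawn as a single configuration. Both sides of the reaction hold the same atoms, so the product is an isomer of the reactant.

Geometries from B3LYP-D3(BJ)/def2-SVP; on them electronic energies in the gas phase, barriers from the reactant at its lowest located minimum. Between M06-2X/def2-TZVP and ωB97M-V/def2-TZVP this step's barrier moves by +1.4 kcal/mol: from 10.6 kcal/mol to 12.0 kcal/mol. In its class, 87 steps computed alike, the same change comes to +1.6 kcal/mol in the median and to between +1.2 kcal/mol and +1.8 kcal/mol in eight of ten: this step lies inside that span. Add the class's median to a barrier at M06-2X/def2-TZVP: in eight of ten or more of these steps the sum lay within 0.4 kcal/mol of the barrier at ωB97M-V/def2-TZVP; on a next step of the class allow for as much. On this step itself 10.6 kcal/mol with the median added gives 12.2 kcal/mol, 0.2 kcal/mol from the 12.0 kcal/mol at ωB97M-V/def2-TZVP: within that allowance; without the median added the miss is 1.4 kcal/mol; this step is itself among the 87 steps counted.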